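`Clc1cccc([C:10]([CH:4]=[C:1]=[O:9])=[O:3])c1.CO[C:2]#[CH:7]`

Look at what sits on the reacting atoms. Each ketene carries a carbonyl carbon, C10, with O3 on it. C10 is joined to C4, which runs on to C1 and its oxygen O9. The partner is methoxyacetylene every time: the methoxy group sits on C2, and C7 at the other end of the triple bond carries a hydrogen. The one thing that varies is the group on C10, right beside O3. The 3-chlorophenyl case shows the whole change: `Clc1cccc([C:10]([CH:4]=[C:1]=[O:9])=[O:3])c1.CO[C:2]#[CH:7]>>CO[c:2]1[o:3][c:10](-c2cccc(Cl)c2)[cH:4][c:1](=[O:9])[cH:7]1`. Two bonds form, O3-C2 and C1-C7. As drawn, the product `COc1cc(=O)cc(-c2cccc(Cl)c2)o1` has a six-membered ring with one oxygen in it, and the varied group stays on that ring.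

The five groups fall into two kinds as drawn. Four put a ring carbon directly on C10: 3-chlorophenyl, pentafluorophenyl, 4-methylphenyl and 4-methoxyphenyl. The phenoxy group puts an oxygen on C10, with the benzene ring one atom further out, as in `[O:9]=[C:1]=[CH:4][C:10](=[O:3])Oc1ccccc1`. Among the four rings, the 3-chlorophenyl group has its chlorine meta to the bond to C10, and the 4-methylphenyl and 4-methoxyphenyl groups have their substituent para to it. The pentafluorophenyl group has fluorine on every free ring position, including both positions next to that bond.

From these structures alone, the forecaster reasoned that the barrier would depend mainly on how electrophilic the ketene was at C1 and at the carbonyl. It expected that groups pulling electrons out of this unit would help the reaction, and that donating groups would do the opposite. The forecaster expected that the pentafluorophenyl member would have the lowest barrier, since it thought that this group would be the strongest acceptor and that its ortho fluorines would twist the ring and give back little donation. The 3-chlorophenyl member should come next, because the forecaster reasoned that the chlorine would withdraw from its meta position with nothing to offset it. The 4-methylphenyl member and then the 4-methoxyphenyl member should lie above those two, since the forecaster judged methyl a mild donor and para methoxy a strong one feeding through the ring into the carbonyl. The forecaster expected that the phenoxy member would have the highest barrier of all, because it argued that an oxygen directly on C10 would donate straight into the carbonyl, a stronger effect than any para group could have.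

Now for the climb itself. To fix the terms, unless something else is named, an energy here is an electronic energy at ωB97M-V/def2-TZVP on geometries from B3LYP-D3(BJ)/def2-SVP in the gas phase, and a barrier is counted from the separated molecules.

The blind forecast that the barriers would rise in the order the pentafluorophenyl member, the 3-chlorophenyl member, the 4-methylphenyl member, the 4-methoxyphenyl member and the phenoxy member holds as far as the calculation tells them apart: in rising order of the barrier in electronic energy above the separated molecules at ωB97M-V/def2-TZVP//B3LYP-D3(BJ)/def2-SVP in the gas phase: the pentafluorophenyl member, 7.7 kcal/mol; the 3-chlorophenyl member, 9.5 kcal/mol, and the phenoxy member, 9.6 kcal/mol, and the 4-methylphenyl member, 10.2 kcal/mol, and the 4-methoxyphenyl member, 10.3 kcal/mol, about the same. That leaves a range of 2.6 kcal/mol between the lowest and the highest value of the barrier in electronic energy above the separated molecules at ωB97M-V/def2-TZVP//B3LYP-D3(BJ)/def2-SVP in the gas phase in the series. Alongside it stands a range of 2.2 kcal/mol between the lowest and the highest value of the barrier in electronic energy above the separated molecules at B3LYP-D3(BJ)/def2-SVP in the gas phase in the series.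

Next comes the reaction energy. In rising order of the reaction energy in electronic energy between the separate, relaxed molecules of the two sides at ωB97M-V/def2-TZVP//B3LYP-D3(BJ)/def2-SVP in the gas phase: the pentafluorophenyl member, -71.3 kcal/mol, and the 3-chlorophenyl member, -70.8 kcal/mol, and the 4-methylphenyl member, -70.7 kcal/mol, about the same; the 4-methoxyphenyl member, -68.3 kcal/mol; the phenoxy member, -56.2 kcal/mol.

The last question is how far the two new bonds have come at the saddle point. By bond order is meant the Wiberg bond order in the IAO basis, at B3LYP-D3(BJ)/def2-SVP. The transition state is early in all five members. On average the two forming bonds stand at 15% of their change in bond order at the transition state of the 3-chlorophenyl member, and at the transition state of the 3-chlorophenyl member, C1-C7 is further along than O3-C2. With five fluorines on the ring, O3-C2 has made 2% of its change in bond order at the transition state of the pentafluorophenyl member, and C1-C7 has made 25% of its change in bond order. Now the group joined through oxygen: O3-C2 has made 1% of its change in bond order at the transition state of the phenoxy member, and C1-C7 has made 30% of its change in bond order. The two para-substituted rings come next: at the transition state of the 4-methylphenyl member, C1-C7 is further along than O3-C2, and at the transition state of the 4-methoxyphenyl member, O3-C2 is less advanced than C1-C7.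

How evenly do the two bonds change? The calculation has a synchronicity of 0.15 at the transition state of the 3-chlorophenyl member, a synchronicity of 0.13 at the transition state of the pentafluorophenyl member and a synchronicity of 0.09 at the transition state of the phenoxy member. For the para-substituted rings it has a synchronicity of 0.16 at the transition state of the 4-methylphenyl member and a synchronicity of 0.16 at the transition state of the 4-methoxyphenyl member.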